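`COC(=O)[N-:3]/[N+:4](C)=[N:2]/C.COC(=O)[CH:1]=[CH2:8]>>COC(=O)[N:3]1[N:4](C)[N:2](C)[C@H:1](C(=O)OC)[CH2:8]1`

`COC(=O)[N-:3]/[N+:4](C)=[N:2]/C.N#CC[CH:1]=[CH2:8]>>COC(=O)[N:3]1[N:4](C)[N:2](C)[C@@H:1](CC#N)[CH2:8]1`

Taken from left to right as drawn, each of the two reactions is a 1,3-dipolar cycloaddition of an azimine to an alkene.

Same in both: the left-hand side is two separate molecules, and one of them is the identical azimine. Its chain of three nitrogens runs N2, N4, N3. N2 carries a methyl group and is drawn double-bonded to N4; N4 carries a methyl group and the formal plus charge; N3 carries the formal minus charge and a methoxycarbonyl group of its own, which is not the group varied here. The other molecule is a terminal alkene with the double bond C1-C8, where C8 is the methylene end and C1 holds one hydrogen and one substituent. The right-hand side is one neutral molecule with a ring of five atoms: N3, N4, N2, C1, C8. New on the right in both reactions: N2-C1 and N3-C8 form. Gone: both drawn double bonds, as N2-N4 drops to a single bond and C1-C8 drops to a single bond, and the formal charges on N4 and N3. The one changed group is the substituent on C1. In the methoxycarbonyl member, its carbonyl carbon is bonded directly to C1. In the cyanomethyl member, a methylene carbon is bonded to C1 and bears the cyano group. On both sides of each reaction the group sits on C1, an atom whose bonds change.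

One definition serves both members: right-hand side less left-hand side, taken between the separate, relaxed molecules of the two sides; the reaction energies compared are electronic ones, for the gas phase; two reaction energies within 1.0 kcal/mol of each other are too close to call; otherwise the more negative one is named as the lower; structures are not part of the comparison: reactants and products are those optimised at B3LYP-D3(BJ)/def2-SVP for both levels.

The methoxycarbonyl member's reaction energy at B3LYP-D3(BJ)/def2-SVP amounts to -40.7 kcal/mol, the cyanomethyl member's to -44.1 kcal/mol; the difference comes to 3.4 kcal/mol, and the lower value belongs to the cyanomethyl member.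

At ωB97M-V/def2-TZVP, -42.6 kcal/mol is computed as the reaction energy of the methoxycarbonyl member, -44.4 kcal/mol as that of the cyanomethyl member: a difference of 1.8 kcal/mol, and the cyanomethyl member lies lower.

On paper, the cyanomethyl member's reaction forwards and the methoxycarbonyl member's backwards add up to an exchange, whose energy is the cyanomethyl member's reaction energy less the methoxycarbonyl member's.

Between B3LYP-D3(BJ)/def2-SVP and ωB97M-V/def2-TZVP the shifts in reaction energy are -1.9 kcal/mol for the methoxycarbonyl member, -0.3 kcal/mol for the cyanomethyl member: the difference goes from -3.4 kcal/mol to -1.8 kcal/mol, a change of 1.6 kcal/mol.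

For this class the count runs over 300 pairs, which draw on 222 reactions: 0.8 kcal/mol is the median size of a difference's change, 1.4 kcal/mol that of a reaction energy's shift; in eight pairs out of ten the change is 1.4 kcal/mol or less; 235 pairs can be ranked at B3LYP-D3(BJ)/def2-SVP, and at ωB97M-V/def2-TZVP the ranking is unchanged in 214, reversed in none and lost, as too close, in 21; the pairs counted for the class include this pair.

For a pair of the class that was not counted, carry the difference at B3LYP-D3(BJ)/def2-SVP over unchanged; eight times out of ten the difference at ωB97M-V/def2-TZVP lies within 1.4 kcal/mol of that; of the 235 ranked pairs the ranking survives in 214; one reaction energy alone shifts by 1.4 kcal/mol in the median, more than the 0.8 kcal/mol of a difference but short of double; the 1.4 kcal/mol reflects how the differences scatter, not how accurate either level is.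

For this pair the rule is off by 1.6 kcal/mol, a miss outside the 1.4 kcal/mol that covers eight pairs in ten; and the cyanomethyl member keeps the lower reaction energy from B3LYP-D3(BJ)/def2-SVP to ωB97M-V/def2-TZVP.

How often such an estimate holds was counted on some computed cases of the class; for further cases it may hold less often.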